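`[CH:4]#[N+:9][S-:2].CS[CH:3]=[CH2:6]>>CS[C@@H:3]1[S:2][N:9]=[CH:4][CH2:6]1`

`C1COC([C:4]#[N+:9][S-:2])O1.CS[CH:3]=[CH2:6]>>CS[C@@H:3]1[S:2][N:9]=[C:4](C2OCCO2)[CH2:6]1`

One class holds both reactions shown: taken from left to right as drawn, either one is a 1,3-dipolar cycloaddition of a nitrile sulfide to an alkene.

One change separates the two structures: C4 carries hydrogen in the hydrogen member and a 1,3-dioxolan-2-yl group in the 1,3-dioxolan-2-yl member. That group is a saturated five-membered ring of three carbons and two oxygens, attached through the carbon between its two oxygens. The left-hand side of each member holds two molecules. One is the nitrile sulfide, the chain of C4, N9 and S2, with a triple bond from C4 to N9, a formal positive charge on N9 and a formal negative charge on S2. The other is the alkene, with a methylthio group on C3 and a methylene end at C6. The right-hand side of each member is one molecule, with a five-membered ring of three carbons, one nitrogen and one sulfur. In both members, C4-C6 forms and S2-C3 forms. C4-N9 drops to a double bond, C6-C3 drops to a single bond, and the formal charges on N9 and S2 are gone. The changed group stands directly on C4 on each side: at the end of the nitrile sulfide on the left, and on a ring carbon of the right-hand molecule.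

At neither level is a structure relaxed again: reactants and products stand as optimised at B3LYP-D3(BJ)/def2-SVP; lower means further towards the negative; at 1.0 kcal/mol or less apart, two reaction energies are too close to call; neither the kind of energy nor the medium changes: each number is an electronic reaction energy in the gas phase; one definition serves both members: right-hand side less left-hand side, taken between the separate, relaxed molecules of the two sides.

At B3LYP-D3(BJ)/def2-SVP, -48.3 kcal/mol is computed as the reaction energy of the hydrogen member, -52.8 kcal/mol as that of the 1,3-dioxolan-2-yl member; the two differ by 4.5 kcal/mol, with the 1,3-dioxolan-2-yl member the lower.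

The hydrogen member's reaction energy at ωB97M-V/def2-TZVP amounts to -54.5 kcal/mol, the 1,3-dioxolan-2-yl member's to -58.5 kcal/mol; the difference comes to 4.0 kcal/mol, and the lower value belongs to the 1,3-dioxolan-2-yl member.

On paper, the 1,3-dioxolan-2-yl member's reaction forwards and the hydrogen member's backwards add up to an exchange, whose energy is the 1,3-dioxolan-2-yl member's reaction energy less the hydrogen member's.

Putting ωB97M-V/def2-TZVP in place of B3LYP-D3(BJ)/def2-SVP shifts the hydrogen member's reaction energy by -6.2 kcal/mol and the 1,3-dioxolan-2-yl member's by -5.7 kcal/mol; with its sign, the difference is -4.5 kcal/mol before and -4.0 kcal/mol after the change, 0.5 kcal/mol apart.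

From 621 reactions of this class 1,131 pairs were formed and counted: signs aside, the median is 7.4 kcal/mol for a reaction energy's shift and 0.5 kcal/mol for a difference's change, and 1.1 kcal/mol bounds the change in eight pairs out of ten; a lower member is named at B3LYP-D3(BJ)/def2-SVP in 879 pairs; at ωB97M-V/def2-TZVP that member stays lower in 798, gives way in none, and the call is too close in 81; that count includes this pair.

On a further pair from this class, the difference at B3LYP-D3(BJ)/def2-SVP serves as the estimate at ωB97M-V/def2-TZVP, to within 1.1 kcal/mol eight times out of ten; the ranking is kept in 798 of 879 ranked pairs; for a single reaction energy the median shift is 7.4 kcal/mol, two times the difference's 0.5 kcal/mol or more; the 1.1 kcal/mol reflects how the differences scatter, not how accurate either level is.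

Carried over unchanged, this pair's difference would be off by 0.5 kcal/mol, within the 1.1 kcal/mol allowed; at B3LYP-D3(BJ)/def2-SVP as at ωB97M-V/def2-TZVP, the lower reaction energy belongs to the 1,3-dioxolan-2-yl member.

How often such an estimate holds was counted on some computed cases of the class; for further cases it may hold less often.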